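Start with the atoms that are going to react. In `Brc1ccc([C:5]#[N+:3][S-:4])cc1` the carbon C5 carries a para-bromophenyl ring and is triple-bonded to N3, the atom drawn with the positive charge, and N3 in turn holds S4, the atom drawn with the negative charge. In `C[C:6]#[C:1]Br` a triple bond joins C6, which carries a methyl group, to C1, which carries a bromine atom. The chain C5, N3, S4 thus has two open ends, and the triple bond offers two carbons that differ in their substituent.

Which end goes to which carbon? Two pairings are possible. On the bromo-bearing carbon at carbon path, C5-C1 forms and S4-C6 forms, and the product is `C[c:6]1[s:4][n:3][c:5](-c2ccc(Br)cc2)[c:1]1Br`, with the aryl ring and the bromine on adjacent ring carbons and the methyl-bearing carbon next to sulfur. On the bromo-bearing carbon at sulfur path, C5-C6 forms and S4-C1 forms, and the product is `Cc1c(-c2ccc(Br)cc2)nsc1Br`, with the bromine-bearing carbon next to sulfur and the aryl ring beside the methyl-bearing carbon. Either way a five-membered ring results, with sulfur and nitrogen side by side.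

What would one expect from the structures alone? The forecaster reasoned that S4 would be the soft, nucleophilic end of the chain and that C5 would be its electrophilic end. It argued that the bromine would push lone-pair density toward C6 and that C1 would be left as the electrophilic carbon of the triple bond. The forecaster thought that the methyl group would add to this push at C6, which is probably mistaken, as a methyl group tends to push π density toward the far carbon, here C1. As the forecaster saw it, a charge match should then pair S4 with C1 and C5 with C6. It judged that an aryl ring and a bromine on adjacent ring carbons would raise the energy of the transition state on the bromo-bearing carbon at carbon path. The forecaster expected that the bromo-bearing carbon at sulfur path would have the lower barrier, and it guessed a figure for the gap between the two paths.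

The level is ωB97M-V/def2-TZVP//B3LYP-D3(BJ)/def2-SVP in the gas phase and the energies are given in electronic energy, unless something else is named; a barrier is counted from the separated molecules. As to the order of the two paths, the blind forecast that the bromo-bearing carbon at sulfur path would have the lower barrier does not hold: the barrier in electronic energy above the separated molecules at ωB97M-V/def2-TZVP//B3LYP-D3(BJ)/def2-SVP in the gas phase on the bromo-bearing carbon at carbon path, 12.5 kcal/mol, is lower than that on the bromo-bearing carbon at sulfur path, 14.5 kcal/mol. The blind forecast of 2.0 kcal/mol for the gap by which the bromo-bearing carbon at sulfur path would lie below the other, both barriers taken in electronic energy above the separated molecules at ωB97M-V/def2-TZVP//B3LYP-D3(BJ)/def2-SVP in the gas phase, came out 4.0 kcal/mol too large.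

Next come the two transition states. By bond order is meant the Wiberg bond order in the IAO basis, by charge the IAO charge, at B3LYP-D3(BJ)/def2-SVP. The calculation finds C5-C1 at 2.38 Å and S4-C6 at 2.72 Å at the transition state of the bromo-bearing carbon at carbon path. At the transition state of the bromo-bearing carbon at carbon path, S4-C6 and C5-C1 are about equally far along. The optimised structure of the rival path has C5-C6 at 2.42 Å and S4-C1 at 2.63 Å at the transition state of the bromo-bearing carbon at sulfur path. At the transition state of the bromo-bearing carbon at sulfur path, S4-C1 and C5-C6 are about equally far along. As for the position along the path, the transition state is early in both paths.

With both structures in view, the two barriers can stand side by side. The barrier in electronic energy above the separated molecules at ωB97M-V/def2-TZVP//B3LYP-D3(BJ)/def2-SVP in the gas phase of the bromo-bearing carbon at carbon path lies 2.0 kcal/mol below that of the bromo-bearing carbon at sulfur path. The bromo-bearing carbon at carbon path is favoured over the bromo-bearing carbon at sulfur path, of the paths computed. For comparison, the barrier in electronic energy above the separated molecules at B3LYP-D3(BJ)/def2-SVP in the gas phase on the bromo-bearing carbon at sulfur path, 11.0 kcal/mol, is higher than that on the bromo-bearing carbon at carbon path, 9.0 kcal/mol. Turning to the two products, the reaction energy in electronic energy between the separate, relaxed molecules of the two sides at ωB97M-V/def2-TZVP//B3LYP-D3(BJ)/def2-SVP in the gas phase on the bromo-bearing carbon at sulfur path, -88.0 kcal/mol, is higher than that on the bromo-bearing carbon at carbon path, -89.8 kcal/mol.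

Where do the two transition states part company? At C5, the carbon with the aryl ring, the charge on C5 at the transition state of the bromo-bearing carbon at sulfur path, 0.11 e, and that at the transition state of the bromo-bearing carbon at carbon path, 0.13 e, are about the same. At the atoms of the former triple bond, the bromo-bearing carbon at carbon path has C1 with a charge of -0.25 e at the transition state of the bromo-bearing carbon at carbon path and C6 with a charge of -0.01 e. The bromo-bearing carbon at sulfur path has C1 with a charge of -0.20 e at the transition state of the bromo-bearing carbon at sulfur path and C6 with a charge of -0.08 e. At the sulfur atom, the charge on S4 at the transition state of the bromo-bearing carbon at sulfur path, 0.07 e, is more positive than that at the transition state of the bromo-bearing carbon at carbon path, 0.03 e.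

Does the charge on S4 at the transition state go along with the barrier in this pair?

In this pair the lower barrier in electronic energy above the separated molecules at ωB97M-V/def2-TZVP//B3LYP-D3(BJ)/def2-SVP in the gas phase goes with the less positive charge on S4 at the transition state.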